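Start with what sits around the reacting atoms in this drawing: `C[Si](C)(C)c1cc[c:9](-[c:3]2[n:1][o:6][c:8](=O)[o:5]2)o1>>C[Si](C)(C)c1cc[c:9]([N:1]=[C:3]=[O:5])o1.O=[C:8]=[O:6]`. C9 is a ring carbon of a furan, and the furan's other carbon beside the ring oxygen bears a trimethylsilyl group. C3, bonded to C9, belongs to the dioxazolone ring, with N1 and O5 as its ring neighbours.

As drawn, from left to right, this step is a loss of carbon dioxide from a dioxazolone to an isocyanate (the Lossen type).

What do you have on the left? You have a single molecule with two rings, a furan and a five-membered dioxazolone. Going round the dioxazolone, you meet C3, N1, O6, C8 and O5, and C8 bears a carbonyl oxygen that has no label. What stands on the right? There are two molecules. One is the furyl isocyanate, still carrying its trimethylsilyl group, with N1 on C9 and the chain running on through C3 to O5 at its end. The other is carbon dioxide, made of C8, O6 and the unlabelled carbonyl oxygen.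

Which bond is new? C9-N1 forms, so N1 takes the place of C3 on the furan. Which bonds are gone? There are three: C9-C3 breaks, N1-O6 breaks and C8-O5 breaks. And what of the ring bonds that remain? C3-O5 rises to a double bond in the isocyanate, and O6-C8 rises to a double bond in carbon dioxide.

Geometries, harmonic frequencies and energies are all computed at B3LYP-D3(BJ)/def2-SVP in the gas phase; each reaction energy is the difference between the separate, relaxed molecules of the two sides: what the product side has, less what the reactant side has; throughout this class one molecule becomes two. This step's reaction energy is -42.8 kcal/mol in electronic energy and -45.4 kcal/mol with zero-point energy: a correction of -2.6 kcal/mol. Zero-point energy is what vibrations hold even at absolute zero; one molecule ends as two, so some vibrations have turned into free motion, and the product side holds less zero-point energy. Across all classes, over 8,144 computed steps in which one molecule becomes two (none larger than 24 non-hydrogen atoms), -3.8 kcal/mol is the median correction, and from -5.0 kcal/mol to -2.4 kcal/mol lie four in five; without a class to go by, the estimate is the electronic reaction energy less 3.8 kcal/mol, give or take 1.4 kcal/mol. Narrowed to this class (256 counted steps) the median correction is -2.6 kcal/mol and four in five fall between -2.8 kcal/mol and -2.5 kcal/mol; the step told here stands inside that range. To estimate the reaction energy with zero-point energy of a further step of this class, take 2.6 kcal/mol off its electronic reaction energy and allow 0.2 kcal/mol, as far as that range reaches from the median; it is the correction's spread that the margin measures: how accurate the reaction energy is at this level is another matter. Here the rule by the count of molecules yields -46.6 kcal/mol and the calculation -45.4 kcal/mol: a gap of 1.2 kcal/mol, inside that rule's margin of 1.4 kcal/mol. The class's rule on this step: -42.8 kcal/mol less 2.6 kcal/mol gives -45.4 kcal/mol, which is the computed value to the tenth; here the class's rule comes nearer.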